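The question is what each molecule of this step is and which bonds differ between its two sides.

The step as drawn is `N#C[C:6]1=[CH:3][CH:5]=[CH:8]C1.FC(F)(F)[CH:9]=[O:7]>>N#C[C@:6]12C[C@H:8]([CH:5]=[CH:3]1)[C@H:9](C(F)(F)F)[O:7]2`: a cyano group sits on C6, one reacting end of the diene, and a trifluoromethyl group sits on C9, the carbonyl carbon of the aldehyde. As drawn, from left to right, this step is a hetero-Diels-Alder reaction of a diene with a heterodienophile.

On the left stands `N#C[C:6]1=[CH:3][CH:5]=[CH:8]C1`, a cyclopentadiene whose ring holds C6, C3, C5 and C8 in a row, with an unlabelled methylene carbon linking the two ends, C6 and C8. Beside it stands `[O:7]=[CH:9]C(F)(F)F`, trifluoroacetaldehyde, with its double bond between C9 and O7. C8, the other reacting end of the diene, carries one hydrogen, and C9 carries one hydrogen as well. On the right stands one molecule, `N#C[C@@:6]12[CH:3]=[CH:5][C@@H:8](C1)[C@H:9](C(F)(F)F)[O:7]2`, a bridged bicycle. Two bonds form: C8-C9 joins the diene end that bears hydrogen to the carbonyl carbon, and C6-O7 joins the end that bears the cyano group to the oxygen. C9-O7 drops to a single bond. In the diene, C3-C6 and C8-C5 each drop to a single bond, and C5-C3 rises to a double bond. The new six-membered ring runs through C6, C3, C5, C8, C9 and O7, and the methylene carbon bridges C6 and C8 across it. C6, C8 and C9 are stereocentres of the product as drawn.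

Everything here is at B3LYP-D3(BJ)/def2-SVP in the gas phase, the geometries and harmonic frequencies too; a reaction energy here is the product side's energy less the reactant side's, taken between the separate, relaxed molecules of the two sides; throughout this class two molecules become one; each species counts as an ideal gas at 1 atm, 298.15 K. A correction of +18.6 kcal/mol leads from this step's reaction energy of -9.5 kcal/mol in electronic energy to 9.1 kcal/mol in free energy. By itself the entropy term is +15.5 kcal/mol: of two molecules' translation and rotation only one molecule's is left in the product; the rest of the correction, +3.1 kcal/mol, is zero-point energy and thermal enthalpy. Over all 22,021 computed steps in which two molecules become one, whatever their class, none larger than 28 non-hydrogen atoms, the median of the corrections is +18.1 kcal/mol and four in five fall between +16.1 kcal/mol and +19.7 kcal/mol; so a step of no known class is estimated by its electronic reaction energy plus 18.1 kcal/mol, with 2.0 kcal/mol as the margin. The margin is too narrow for some kinds of joining, though, whose correction is only about 15 kcal/mol. Set apart as this class, 648 counted steps show a median correction of +18.7 kcal/mol, with +17.1 kcal/mol to +19.4 kcal/mol for four in five; this step's own correction lies inside that range. The finer rule puts the reaction energy in free energy of a further step of the class at its electronic reaction energy plus 18.7 kcal/mol, margin 1.6 kcal/mol, as far as that range reaches from the median; what the margin covers is the correction's spread, not the error of a reaction energy. For this step the coarser estimate is 8.6 kcal/mol, the computed value 9.1 kcal/mol: 0.5 kcal/mol away, inside the coarser rule's margin of 2.0 kcal/mol. With the class's median instead, -9.5 kcal/mol plus 18.7 kcal/mol makes 9.2 kcal/mol, 0.1 kcal/mol away from the computed 9.1 kcal/mol, inside the class's margin of 1.6 kcal/mol; the nearer estimate is the class's.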